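`FC(F)(F)/[C:9](=[CH:7]/[C:6](c1ccccc1)=[O:8])[O:5][SiH3:3]`

A: Everything here turns on one position, the group on C6. Eight groups are tried there: 4-nitrophenyl, 3-(trifluoromethyl)phenyl, 4-methoxyphenyl, 4-methylphenyl, 4-bromophenyl, phenyl, 4-(trifluoromethyl)phenyl and 4-fluorophenyl.

B: What do all eight share?

A: One step, drawn here for the phenyl member: `FC(F)(F)/[C:9](=[CH:7]/[C:6](c1ccccc1)=[O:8])[O:5][SiH3:3]>>FC(F)(F)[C:9](/[CH:7]=[C:6](/c1ccccc1)[O:8][SiH3:3])=[O:5]`. A silyl group sits on O5 in the reactant and on O8 in the product. O5-Si3 breaks and O8-Si3 forms.

B: And the chain between those two oxygens?

A: Read it off the drawing. O8-C6 drops to a single bond and C6-C7 rises to a double bond. C7-C9 drops to a single bond and C9-O5 rises to a double bond. The trifluoromethyl group stays on C9 in every member, and the silyl group is common to all of them.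

B: Where does the varied part sit relative to the reacting atoms?

A: Each varied part is a benzene ring bound directly to C6, the carbon that holds O8. The ring substituents differ in what they contain. The 4-nitrophenyl member, `O=C(/C=C(\O[SiH3])C(F)(F)F)c1ccc([N+](=O)[O-])cc1`, holds formal charges on a nitrogen and an oxygen, and the 4-methoxyphenyl member, `COc1ccc(C(=O)/C=C(\O[SiH3])C(F)(F)F)cc1`, has a further oxygen in its group.

B: How do the eight sort as drawn?

A: By the place of the group on the ring. Six carry one group para to C6: 4-nitrophenyl, 4-methoxyphenyl, 4-methylphenyl, 4-bromophenyl, 4-(trifluoromethyl)phenyl and 4-fluorophenyl. The 3-(trifluoromethyl)phenyl member has its group meta to C6, and the phenyl member has none. Two pairs stand out within that: 3-(trifluoromethyl)phenyl and 4-(trifluoromethyl)phenyl carry one group at two places, while 4-bromophenyl and 4-fluorophenyl carry a halogen at one place.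

B: Then the open questions. How high is the barrier for the silyl group to cross, and what changes alongside it?

A: For the energies, the level is ωB97M-V/def2-TZVP//B3LYP-D3(BJ)/def2-SVP in the gas phase and the energies are given in electronic energy, unless something else is named; a barrier is counted from the minimum at the reactant end of the path. Begin with the members that carry the nitro group and the meta group: the barrier in electronic energy above the minimum at the reactant end of the path at ωB97M-V/def2-TZVP//B3LYP-D3(BJ)/def2-SVP in the gas phase for the 4-nitrophenyl member, 7.2 kcal/mol, and that for the 3-(trifluoromethyl)phenyl member, 6.9 kcal/mol, are about the same.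

B: And the 4-methoxyphenyl and 4-methylphenyl members?

A: The barrier in electronic energy above the minimum at the reactant end of the path at ωB97M-V/def2-TZVP//B3LYP-D3(BJ)/def2-SVP in the gas phase for the 4-methoxyphenyl member, 6.2 kcal/mol, and that for the 4-methylphenyl member, 6.3 kcal/mol, are about the same.

B: What about the 4-bromophenyl member beside the phenyl member?

A: The barrier in electronic energy above the minimum at the reactant end of the path at ωB97M-V/def2-TZVP//B3LYP-D3(BJ)/def2-SVP in the gas phase for the 4-bromophenyl member, 6.6 kcal/mol, and that for the phenyl member, 6.5 kcal/mol, are about the same.

B: That leaves two members, one with a para trifluoromethyl group and one with a para fluorine.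

A: The barrier in electronic energy above the minimum at the reactant end of the path at ωB97M-V/def2-TZVP//B3LYP-D3(BJ)/def2-SVP in the gas phase for the 4-(trifluoromethyl)phenyl member, 7.0 kcal/mol, is higher than that for the 4-fluorophenyl member, 5.7 kcal/mol. Across all eight, the calculation finds a range of 1.5 kcal/mol between the lowest and the highest value of the barrier in electronic energy above the minimum at the reactant end of the path at ωB97M-V/def2-TZVP//B3LYP-D3(BJ)/def2-SVP in the gas phase in the series.

B: Which other quantity changes from member to member along with the barrier? Take one at a time. Does the reaction energy?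

A: In rising order of the reaction energy in electronic energy between the minima at the two ends of the path at ωB97M-V/def2-TZVP//B3LYP-D3(BJ)/def2-SVP in the gas phase: the 4-(trifluoromethyl)phenyl member, 1.0 kcal/mol, and the phenyl member, 1.1 kcal/mol, and the 3-(trifluoromethyl)phenyl member, 1.3 kcal/mol, and the 4-bromophenyl member, 1.3 kcal/mol, and the 4-methylphenyl member, 1.3 kcal/mol, and the 4-nitrophenyl member, 1.3 kcal/mol, and the 4-fluorophenyl member, 1.5 kcal/mol, and the 4-methoxyphenyl member, 1.6 kcal/mol, about the same.

B: What is the next quantity to look at?

A: The two bonds to silicon at the transition state. From here on, bond orders are Wiberg bond orders in the IAO basis, at B3LYP-D3(BJ)/def2-SVP.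

B: How far has each of them come, in a member with a para nitro group?

A: The transition state is central in all eight members. For that member, O8-Si3 stands at 61% of its change in bond order at the transition state of the 4-nitrophenyl member, and O5-Si3 stands at 39% of its change in bond order.

B: And in the 4-fluorophenyl member, the other partner of that last pair?

A: There, O8-Si3 stands at 59% of its change in bond order at the transition state of the 4-fluorophenyl member, and O5-Si3 stands at 40% of its change in bond order.

B: What do the distances to silicon look like in those two?

A: The optimised structure of the one has lengths of 1.92 Å for O8-Si3 and 1.91 Å for O5-Si3 at the transition state of the 4-nitrophenyl member. For the other, O8-Si3 at the transition state of the 4-fluorophenyl member, 1.92 Å, and O5-Si3, 1.91 Å, are about the same.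

B: And a member with an oxygen in its group, the 4-methoxyphenyl one?

A: O8-Si3 at the transition state of the 4-methoxyphenyl member, 1.90 Å, and O5-Si3, 1.90 Å, are about the same.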